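Notes on `C[Si](C)(C)[C:7]([CH:2]=[CH2:6])=[CH2:8].N#C[C:1]#[C:3]C#N>>C[Si](C)(C)[C:7]1=[CH:2][CH2:6][C:1](C#N)=[C:3](C#N)[CH2:8]1`: nothing breaks outright, the bonds to make are C6-C1 and C8-C3, and C2-C7, C6-C2, C7-C8 and C1-C3 change order. As drawn, from left to right, this step is a Diels-Alder reaction with an alkyne as the dienophile.

The left-hand molecule is a butadiene with a trimethylsilyl group on an inner carbon. Reading along the chain: C6 is a methylene end, double-bonded to C2; C2 bears one hydrogen and is singly bonded to C7; C7 bears the silicon of the trimethylsilyl group and is double-bonded to C8, the other methylene end. The two diene termini, C6 and C8, carry hydrogens alone, and the silyl group stands on C7, which is in neither new bond.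

The right-hand molecule is dicyanoacetylene: C1 and C3 are joined by a triple bond, and each carries one cyano group and nothing else. The two alkyne carbons are equivalent as drawn, so swapping C1 and C3 gives the same product.

In the diene part, C6-C2 drops to a single bond, C7-C8 drops to a single bond, and C2-C7 rises to a double bond. C1-C3 is drawn triple on the left and double on the right. At the saddle point the reacting atoms form a ring of six atoms.

New in the product is a six-membered carbon ring: C6 and C8 are now ring methylenes, C1 and C3 are alkene carbons bearing one cyano group each, and C7 keeps the trimethylsilyl group on its ring double bond to C2.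

Gas phase, electronic energies, barriers from the separated molecules; the geometries come from B3LYP-D3(BJ)/def2-SVP. From B3LYP-D3(BJ)/def2-SVP to B3LYP-D3(BJ)/def2-TZVP this step's barrier goes from 8.5 kcal/mol to 10.0 kcal/mol: by +1.5 kcal/mol. Among the 78 steps of its class computed alike the median move is +2.5 kcal/mol; between +1.6 kcal/mol and +3.1 kcal/mol lie eight of ten: this step lies under the lower end of that span. In eight of ten or more of these steps the class's median, added to the barrier at B3LYP-D3(BJ)/def2-SVP, gave the barrier at B3LYP-D3(BJ)/def2-TZVP to within 0.9 kcal/mol: on a next step of the class computed alike allow for that much. On this step itself 8.5 kcal/mol with the median added gives 11.0 kcal/mol, 1.0 kcal/mol from the 10.0 kcal/mol at B3LYP-D3(BJ)/def2-TZVP: outside that allowance; with nothing added the two barriers lie 1.5 kcal/mol apart; this step is one of the 78 steps counted.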